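Where along its path does the saddle point lie when this ring gives up dihydrogen, and where does that place the step among its like?

Let us start at the reacting atoms and read what sits on them in the reaction as drawn: `O=[N+]([O-])c1ccc([C:4]2=[CH:7][CH2:8][CH:9]=[CH:3][CH2:6]2)cc1>>O=[N+]([O-])c1ccc(-[c:4]2[cH:7][cH:8][cH:9][cH:3][cH:6]2)cc1.[H][H]`. As drawn, from left to right, this step is a loss of dihydrogen from a cyclohexa-1,4-diene to an arene.

The reactant `O=[N+]([O-])c1ccc([C:4]2=[CH:7][CH2:8][CH:9]=[CH:3][CH2:6]2)cc1` is built from two rings joined by one carbon-carbon single bond. One is a benzene ring with a nitro group at the position opposite that junction; its nitrogen is drawn with a positive formal charge and one of its oxygens with a negative one. The other is a six-membered carbon ring with two double bonds. Its atoms run C4, C7, C8, C9, C3, C6 and back to C4. C4 bears the nitrophenyl group, and that group is the one substituent on this ring. C7, C9 and C3 each carry a single hydrogen. C8 and C6 are the two methylene carbons. C8 holds H8 and a second hydrogen, and its neighbours are C7 and C9, which bear hydrogen alone. C6 holds H6 and a second hydrogen; it stands right next to C4, the carbon with the nitrophenyl group, and its other neighbour is C3. Going round the ring from C6 to C8 passes two atoms either way: C4 and C7 on one side, C3 and C9 on the other. The drawn double bonds are C7-C4 and C3-C9.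

Now the changes. Two hydrogens leave the ring, one from each methylene carbon. H8-C8 breaks, C6-H6 breaks, and H8-H6 forms. That makes two bonds broken and one new bond. The second hydrogen on C8 and the second hydrogen on C6 stay where they are. Inside the ring, C8-C7, C8-C9, C4-C6 and C6-C3, each drawn single in the reactant, gain double-bond character. C7-C4 and C3-C9, drawn double there, become ring bonds of the arene. The nitrophenyl group stays on C4, and the nitro group is drawn the same on both sides. What remains is the arene `O=[N+]([O-])c1ccc(-c2ccccc2)cc1`, two benzene rings joined by a single bond with the nitro group on one of them, and beside it `[H][H]`.

Counted from the minimum at the reactant end of the path, the energies are electronic, at B3LYP-D3(BJ)/def2-SVP in the gas phase; how far a bond has come is measured by the share made of its change in Wiberg bond order from end to end of the path. This step's barrier is 46.2 kcal/mol and its reaction energy -2.5 kcal/mol. At the saddle point H8-H6 measures 1.03 Å (bond order 0.43), H8-C8 measures 1.51 Å (bond order 0.45) and C6-H6 measures 1.50 Å (bond order 0.46). 48%: so far, on the mean, the three forming and breaking bonds have come at the saddle point; over 45 steps of the class, computed alike, the median is 47%, and the middle eight tenths run from 46% to 48%: this step lies at the upper edge of that span. Halved at the median of their reaction energies, -3.4 kcal/mol, these steps show a median of 46% at the saddle points of the more downhill half and of 48% in the other half: in this class the bonds have come less far at the saddle points of the more downhill steps; this step is of the less downhill half. Over 87 classes computed alike the classes' saddle points lie at a median of 27% in the most downhill third of the classes, by their median reaction energies (-107.9 kcal/mol to -31.5 kcal/mol), of 39% in the middle third and of 51% in the third at the uphill end (-9.5 kcal/mol to +39.7 kcal/mol); this step's class, at -3.4 kcal/mol, stands in the last third; for related steps textbooks know this direction, the more downhill the earlier the saddle point, as the Hammond postulate.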